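The forecaster thought first of an ene-type hydrogen shift through a ring of six reacting atoms. What the drawings show is plain enough. The two starting materials are `C=N[C:5](=[CH2:9])[CH3:2]` and `[CH2:6]=[CH:7]N`, and the product is `C=N[C:5](=[CH2:2])[CH2:9][CH:7]([CH3:6])N`. Partner A is `C=N[C:5](=[CH2:9])[CH3:2]`, which bears C2, C5, H2 and C9, and partner B is `[CH2:6]=[CH:7]N`, which bears C6 and C7. The methyl carbon C2 gives up H2, so C2-H2 breaks. The hydrogen goes to the terminal methylene carbon of the other molecule, so C6-H2 forms. The carbon that bears the amino group joins the methylene end of the first molecule, so C7-C9 forms. As drawn, C5-C2 rises to a double bond, C9-C5 drops to a single bond and C7-C6 drops to a single bond.

On the barrier, the forecaster reasoned that the amine-bearing alkene would offer no strong electronic pairing with its counterpart. It reasoned that the imine group should pull only mildly on the double bond beside it. The forecaster thought that the amino group could support some positive character on its carbon while the hydrogen moves across, and that this should help only slightly. It reasoned that the cost of breaking a strong bond from carbon to hydrogen would remain, and the system was expected to behave like an unactivated case. For the hydrogen itself, the forecaster pictured a position roughly between its two carbons and guessed a length for each of its two bonds. The release of energy was expected to be limited, and the saddle point should therefore lie about midway along the path.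

Now to the optimised saddle point, beginning with the hydrogen in flight. On the receiving side the structure has a C6-H2 distance of 1.32 Å at the transition state, against a C6-H2 distance of 1.11 Å at the product end of the path. The blind forecast of 1.32 Å for C6-H2 at the transition state came out exactly right, which counts as a hit. On the giving side the bond starts from a C2-H2 distance of 1.10 Å at the reactant end of the path and the saddle point shows a C2-H2 distance of 1.48 Å at the transition state. For this bond, the forecast of 1.38 Å for C2-H2 came out 0.10 Å too short, which counts as a hit. The carbon-carbon contact stands at a C7-C9 distance of 2.38 Å. The vibration that carries the system over the top has a single imaginary frequency of 1172i cm-1.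

How high is the climb? A word on conventions comes with that question: the level is ωB97M-V/def2-TZVP//B3LYP-D3(BJ)/def2-SVP in the gas phase and the energies are given in electronic energy, unless something else is named; a barrier is counted from the separated molecules. Two other functionals were tried on the same geometry, and the calculation finds a 30.7 kcal/mol barrier in electronic energy above the separated molecules at B3LYP-D3(BJ)/def2-SVP in the gas phase. A second functional returns a 38.5 kcal/mol barrier in electronic energy above the separated molecules at M06-2X/def2-TZVP//B3LYP-D3(BJ)/def2-SVP in the gas phase. The reference value is a 39.7 kcal/mol barrier in electronic energy above the separated molecules at ωB97M-V/def2-TZVP//B3LYP-D3(BJ)/def2-SVP in the gas phase. Regarding the height, the blind forecast of 36.0 kcal/mol for the barrier in electronic energy above the separated molecules at ωB97M-V/def2-TZVP//B3LYP-D3(BJ)/def2-SVP in the gas phase came out 3.7 kcal/mol too low.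

What remains is where along the path the saddle point lies. For the bookkeeping, charges are IAO charges and bond orders are Wiberg bond orders in the IAO basis, at B3LYP-D3(BJ)/def2-SVP. Taking the hydrogen's two bonds, C2-H2 stands at 59% of its change in bond order at the transition state and C6-H2 stands at 55% of its change in bond order. For the new carbon-carbon link, C7-C9 stands at 33% of its change in bond order. Over all three, on average the three forming and breaking bonds stand at 49% of their change in bond order. As to position, the blind forecast that the transition state would be central holds: the transition state is central.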